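Note to self: how far has each breaking bond travelled by the time this anion reaches its saddle point? The step as drawn: `O=[N+]([O-])c1ccc(-c2c[c:7]3c(cc2F)[c:3]([C:6](=[O:8])[O-:1])[n:10][o:2]3)cc1>>[O:8]=[C:6]=[O:1].O=[N+]([O-])c1ccc(-c2c[c:7]([O-:2])c([C:3]#[N:10])cc2F)cc1`.

The step drawn here, read from left to right, is a Kemp decarboxylation, in which a 1,2-benzisoxazole-3-carboxylate loses carbon dioxide as the N-O bond breaks, drawn as one step.

Start with the drawing. The left side has a five-membered ring fused to a benzene ring. That five-membered ring holds C3, N10, O2 and C7. The carboxylate carbon C6 sits on C3, with the formal negative charge drawn on O1. A fluorine and a nitrophenyl group sit on the benzene ring, and neither stands on a reacting atom. Two bonds have to break: C6-C3 and N10-O2. On the right, C6 has left as carbon dioxide, C3 and N10 are a cyano group, and O2 on C7 carries the negative charge.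

Open questions: how long are the two bonds at the saddle point, which has come further, and does O2 pick up charge on the way there?

Lengths first. The reactant has C6-C3 at 1.53 Å at the reactant end of the path and N10-O2 at 1.40 Å. The saddle point shows lengths of 1.81 Å for C6-C3 and 2.10 Å for N10-O2 at the transition state.

The charges are IAO charges and the bond orders are of Wiberg's kind, in the IAO basis, at B3LYP-D3(BJ)/ma-def2-SVP (with p functions on hydrogen). The bond order of N10-O2 at the transition state, 0.37, is smaller than that of C6-C3, 0.50. In terms of progress, C6-C3 has made 46% of its change in bond order at the transition state, and N10-O2 has made 66% of its change in bond order. At the transition state, C6-C3 is less advanced than N10-O2.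

Now O2, the atom that ends up with the negative charge. The optimised structures have O2 with a charge of -0.20 e at the reactant end of the path and O2 with a charge of -0.51 e at the transition state.

Where does this point lie between the two ends? The two breaking bonds have made 56% of their change in bond order on average, and this is a central transition state. The path has a single stage.

How high is it? Unless something else is named, an energy here is a free energy (harmonic, 1 M) at ωB97M-V/def2-TZVP on geometries from B3LYP-D3(BJ)/ma-def2-SVP (with p functions on hydrogen) in a conductor-like polarizable continuum model of acetonitrile and a barrier is counted from the reactant at its lowest located minimum; the geometries were optimised in that medium too. The climb comes out as a 25.1 kcal/mol barrier at ωB97M-V/def2-TZVP//B3LYP-D3(BJ)/ma-def2-SVP (with p functions on hydrogen) in a conductor-like polarizable continuum model of acetonitrile, in free energy (harmonic, 1 M), above the reactant at its lowest located minimum.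

What does the continuum medium do to this anion's barrier? In the calculation, going from the gas phase to a conductor-like polarizable continuum model of acetonitrile at B3LYP-D3(BJ)/ma-def2-SVP (with p functions on hydrogen), both on the geometries optimised in a conductor-like polarizable continuum model of acetonitrile, in electronic energy, raises the barrier, counted from the reactant at its lowest located minimum, by 13.2 kcal/mol.

Where does the step end? The calculation gives a reaction energy of -34.5 kcal/mol at ωB97M-V/def2-TZVP//B3LYP-D3(BJ)/ma-def2-SVP (with p functions on hydrogen) in a conductor-like polarizable continuum model of acetonitrile, in free energy (harmonic, 1 M), between the separate, relaxed molecules of the two sides.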